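`Br[C:2]([CH:4]=[CH2:5])=[CH2:1].COC(=O)[C:3](Cl)=[CH2:7]`

Two bonds have to be made: C5-C7 forms, and C1-C3 forms. No bond breaks outright; what changes besides is the run of double bonds. C4-C2 rises to a double bond. C5-C4 drops to a single bond, C2-C1 drops to a single bond, and C7-C3 drops to a single bond.

Start with the two bottles. The diene is `[CH2:5]=[CH:4][C:2](=[CH2:1])Br`, a four-carbon open chain with two double bonds. Read along the chain, it runs C1, C2, C4, C5. The two ends, C1 and C5, are bare methylene carbons. C2 carries the bromine, and C4 carries one hydrogen. So the bromine is on an inner carbon of the chain, directly next to the methylene end C1.

The other partner is `[CH2:7]=[C:3](Cl)C(=O)OC`, a methyl ester with a chlorine on the carbon next to its carbonyl. Its double bond joins C3 and C7. C7 is a bare methylene end. C3 has no hydrogen at all: it carries both the chlorine and the ester group, so both substituents are on one reacting carbon.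

The product is `COC(=O)[C@@:3]1(Cl)[CH2:7][CH2:5][CH:4]=[C:2](Br)[CH2:1]1`, a six-membered carbocycle with one ring double bond. Walking round the ring from C3 gives C1, C2, C4, C5, C7 and back to C3. The diene chain supplies four ring atoms and the other partner two. The bromine stays on C2, at one end of the ring double bond, and C4 at the other end keeps its hydrogen. C5 and C7 are now neighbouring ring methylenes. C1 is a ring methylene between C2 and C3, so the carbon with the bromine and the carbon with the chlorine and ester are separated by that one methylene. C3 is now a quaternary ring carbon and a stereocentre, with the chlorine and the ester group both on it.

This reaction's class has a card, which rests on 39 reactions of our own computing; each is, as drawn, a Diels-Alder reaction, and has a path that joins its two ends; all of them are computed here along the path that puts the dienophile's carbonyl, cyano or nitro group exo (away from the diene's inner carbons) and places the carbon that bears it 1,3 to the diene's substituted carbon on the new ring, and pair a 2-substituted open-chain diene with a 1,1-disubstituted alkene. A barrier counts from the separated molecules; all energies are electronic, at ωB97M-V/def2-TZVP//B3LYP-D3(BJ)/def2-SVP in the gas phase. Eight of ten barriers of the card lie between 15.8 kcal/mol and 18.5 kcal/mol; the median is 17.6 kcal/mol. Tried on its own members, each left out in turn, the median of the others misses the calculated barrier by 1.0 kcal/mol on the mean; 90% of these estimates lie within two kcal/mol. This reaction's own estimate, made without it, is 17.6 kcal/mol. Its calculated barrier is 18.2 kcal/mol. Against the card's middle eight tenths this barrier lies inside the span. The estimate came out 0.6 kcal/mol too low, a miss about as large as the card's mean error of 1.0 kcal/mol. At the saddle point, C5-C7 measures 1.99 Å to 2.11 Å in eight of ten of the card's reactions, 2.05 Å by the card's estimate and 2.08 Å in the calculation; C1-C3 measures 2.45 Å to 2.64 Å in eight of ten of the card's reactions, 2.55 Å by the card's estimate and 2.49 Å in the calculation. As judged by how far its bonds have changed, the saddle point is early.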